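`CCCc1ccc[n:3]c1.[CH2:9]1[O:7][O:4]1`

The bonds to be made and broken are N3-O7, which forms, and O7-O4 and O7-C9, which break, in the labelled reaction as drawn: `CCCc1ccc[n:3]c1.[CH2:9]1[O:7][O:4]1>>CCCc1ccc[n+:3]([O-:7])c1.[CH2:9]=[O:4]`. As drawn, from left to right, this step is an oxidation of a pyridine at nitrogen to its N-oxide by a dioxirane. The pyridine is a six-membered ring of five carbons and N3, with a straight propyl chain on a ring carbon that is separated from N3 by one further ring carbon. N3 has two ring carbons as neighbours, bears no hydrogen and no substituent, and has no formal charge. The dioxirane is a three-membered ring of C9, O7 and O4. C9 is a methylene carbon with two hydrogens and no other substituent, and each of the two oxygens is bonded to C9 and to the other oxygen, with no formal charge on any ring atom. Of the two oxygens, O7 is the one that gives up both its ring bonds and takes a bond to N3. O4 keeps its bond to C9, and O4-C9 rises to a double bond, giving formaldehyde. In the N-oxide, N3-O7 is a single bond; N3 now bears a positive formal charge and O7, bonded to N3 alone, a negative one. In the steps of this class two molecules meet at the saddle point; either barrier is a height above the separated molecules; energies, harmonic frequencies and geometries are from B3LYP-D3(BJ)/def2-SVP, each gas ideal, 1 atm, 298.15 K. Three terms lead from the electronic barrier to the free energy of activation: zero-point energy, thermal enthalpy, and minus the temperature times the entropy, each as a change. This step's correction, +10.3 kcal/mol, is the barrier in free energy, 19.3 kcal/mol, less the electronic barrier, 9.0 kcal/mol. At the saddle point the two partners travel and tumble as one body; the free motion that is lost shows in the entropy term, +10.3 kcal/mol by itself. Over 33 counted steps of the class: a median correction of +11.9 kcal/mol, +9.9 kcal/mol to +12.5 kcal/mol for four in five; this step's correction lies inside that range. For a further step of the class: its electronic barrier plus 11.9 kcal/mol, margin 2.0 kcal/mol: enough in at least four of five counted steps. Checked on this step itself: 20.9 kcal/mol from the rule, 19.3 kcal/mol from the calculation, a distance of 1.6 kcal/mol, inside the margin.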